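The problem. I am given `[H]/N=[C:3]1/O[C:6](C)=[C:8](C)[CH2:4]1>>[H]/N=[C:3]1/O[C:6]1(C)[C:8](C)=[CH2:4]`. How high is the barrier of this step, and how long are C3-C6 and C4-C3 at the transition state? The convention: barriers are counted from the reactant as the data set optimised it on its own; unless something else is named they are given in electronic energy, in the gas phase, at B3LYP-D3/TZVP. The saddle point and the energies, at B3LYP-D3/TZVP, come from the RGD1 data set, which assigned the saddle point to this reaction with a trained classifier and reports no path followed from it at a DFT level; ours, on the data set's geometries, are the bond orders and charges, at B3LYP-D3(BJ)/def2-SVP.

I read the reactant. It is a ring of five atoms: C3, the oxygen, C6, C8 and C4. C3 carries the imine nitrogen outside the ring. C6 and C8 share a double bond, and each bears a methyl group. C4 is a methylene between C8 and C3.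

Now the product. The ring holds three atoms: C3, the oxygen and C6. C6 keeps its methyl group and now carries C8 as a substituent. C4 is a terminal methylene, doubly bonded to C8.

I set the two pictures side by side. C3-C6 forms. C4-C3 breaks. C4-C8 rises to a double bond. C6-C8 drops to a single bond. So C3 exchanges one carbon neighbour for another across the three-carbon unit of C4, C8 and C6. The reacting atoms C3, C4, C8 and C6 form a ring of four atoms at the transition state.

What do I have to settle? How long are the two changing bonds to C3 at the saddle point? How far has each changed? How high is the barrier, and what does the ring contraction cost?

Lengths come next. The calculation gives lengths of 1.70 Å for C3-C6 and 2.08 Å for C4-C3 at the transition state.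

For the extent of change I need a definition: bond orders are Wiberg bond orders in the IAO basis and charges are IAO charges, at B3LYP-D3(BJ)/def2-SVP on the data set's geometries. On the forming bond, C3-C6 has made 56% of its change in bond order at the transition state. On the breaking bond, C4-C3 has made 59% of its change in bond order. Where does that place the saddle point between the two sides? By the calculation, this is a central transition state. Do the four bonds change evenly? The calculation gives a synchronicity of 0.97 at the transition state.

What about the allyl part? The calculation finds a bond order of 1.32 for C4-C8 at the transition state and a bond order of 1.26 for C6-C8.

Now the energies. For the climb the calculation gives a barrier of 101.3 kcal/mol in electronic energy at B3LYP-D3/TZVP in the gas phase (above the reactant as the data set optimised it on its own). Where does the three-membered ring stand against the five-membered one? The calculation gives a 30.8 kcal/mol reaction energy in electronic energy at B3LYP-D3/TZVP in the gas phase (between the molecules of the two sides, each as the data set optimised it on its own). For the way back it gives a reverse barrier in electronic energy at B3LYP-D3/TZVP in the gas phase (above the product as the data set optimised it on its own) that comes to 70.5 kcal/mol.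

In short: a barrier of 101.3 kcal/mol in electronic energy at B3LYP-D3/TZVP in the gas phase (above the reactant as the data set optimised it on its own); C3-C6 at 1.70 Å and C4-C3 at 2.08 Å at the transition state.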